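`CCOC(=O)[C:4]1=[CH:2][CH:6]=[CH:7][C@@:1]1(C)[C:9](=O)OC`

The five-membered ring of the reactant has one ring carbon without a double bond, C1, and this atom bears a methyl group and a methyl ester group, attached through its carbonyl carbon C9. One ring neighbour of C1 is C4, which carries an ethyl ester group and is double-bonded to C2. The other ring neighbour is C7, which carries a hydrogen and is double-bonded to C6. The step as drawn is `CCOC(=O)[C:4]1=[CH:2][CH:6]=[CH:7][C@@:1]1(C)[C:9](=O)OC>>CCOC(=O)[C:4]1=[C:1](C)[C@H:7]([C:9](=O)OC)[CH:6]=[CH:2]1`. As drawn, from left to right, this step is a [1,5]-sigmatropic shift of an acyl group around a cyclopentadiene ring. C9-C7 forms and C9-C1 breaks, so the methyl ester group passes from C1 to its ring neighbour C7, while C1 keeps its methyl group and C7 keeps its hydrogen. In the same step, C1-C4 rises to a double bond and C2-C4 drops to a single bond. C6-C2 rises to a double bond and C7-C6 drops to a single bond.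

How high is the barrier to this shift, and how much energy separates the two sides? How far do these numbers differ from one level of theory to the next? The saddle point and the minima on both sides were optimised at B3LYP-D3(BJ)/def2-SVP in the gas phase, and every other level here is a single point on those geometries. What follows is electronic energy at B3LYP-D3(BJ)/def2-SVP in the gas phase wherever nothing else is named, with each barrier counted from the reactant at its lowest located minimum.

The calculation gives a barrier in electronic energy above the reactant at its lowest located minimum at B3LYP-D3(BJ)/def2-SVP in the gas phase that comes to 29.5 kcal/mol. Beside this barrier stands a reaction energy in electronic energy between the separate, relaxed molecules of the two sides at B3LYP-D3(BJ)/def2-SVP in the gas phase that comes to -0.4 kcal/mol.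

Three of the single-point levels share the basis set of the geometry's level. One of them yields a barrier in electronic energy above the reactant at its lowest located minimum at B3LYP/def2-SVP//B3LYP-D3(BJ)/def2-SVP in the gas phase that comes to 28.3 kcal/mol. Its companion is a reaction energy in electronic energy between the separate, relaxed molecules of the two sides at B3LYP/def2-SVP//B3LYP-D3(BJ)/def2-SVP in the gas phase that comes to -2.2 kcal/mol. In electronic energy in the gas phase, the change from B3LYP-D3(BJ)/def2-SVP to B3LYP/def2-SVP//B3LYP-D3(BJ)/def2-SVP lowers the barrier, counted from the reactant at its lowest located minimum, by 1.2 kcal/mol. The second of the three yields a barrier in electronic energy above the reactant at its lowest located minimum at PBE0-D3(BJ)/def2-SVP//B3LYP-D3(BJ)/def2-SVP in the gas phase that comes to 28.0 kcal/mol. Paired with it is a reaction energy in electronic energy between the separate, relaxed molecules of the two sides at PBE0-D3(BJ)/def2-SVP//B3LYP-D3(BJ)/def2-SVP in the gas phase that comes to -0.9 kcal/mol. In electronic energy in the gas phase, the change from B3LYP-D3(BJ)/def2-SVP to PBE0-D3(BJ)/def2-SVP//B3LYP-D3(BJ)/def2-SVP lowers the barrier, counted from the reactant at its lowest located minimum, by 1.5 kcal/mol. The third yields a barrier in electronic energy above the reactant at its lowest located minimum at ωB97X-D/def2-SVP//B3LYP-D3(BJ)/def2-SVP in the gas phase that comes to 30.7 kcal/mol. Its companion is a reaction energy in electronic energy between the separate, relaxed molecules of the two sides at ωB97X-D/def2-SVP//B3LYP-D3(BJ)/def2-SVP in the gas phase that comes to -0.9 kcal/mol. In electronic energy in the gas phase, the change from B3LYP-D3(BJ)/def2-SVP to ωB97X-D/def2-SVP//B3LYP-D3(BJ)/def2-SVP raises the barrier, counted from the reactant at its lowest located minimum, by 1.1 kcal/mol.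

Two levels remain, each with a basis set of its own. One of them yields a barrier in electronic energy above the reactant at its lowest located minimum at B3LYP-D3(BJ)/6-31G(d)//B3LYP-D3(BJ)/def2-SVP in the gas phase that comes to 29.6 kcal/mol. Paired with it is a reaction energy in electronic energy between the separate, relaxed molecules of the two sides at B3LYP-D3(BJ)/6-31G(d)//B3LYP-D3(BJ)/def2-SVP in the gas phase that comes to -0.5 kcal/mol. In electronic energy in the gas phase, the change from B3LYP-D3(BJ)/def2-SVP to B3LYP-D3(BJ)/6-31G(d)//B3LYP-D3(BJ)/def2-SVP moves the barrier, counted from the reactant at its lowest located minimum, by 0.1 kcal/mol, which counts as about the same. The other yields a barrier in electronic energy above the reactant at its lowest located minimum at ωB97X-D/6-311+G(d,p)//B3LYP-D3(BJ)/def2-SVP in the gas phase that comes to 31.0 kcal/mol. Its companion is a reaction energy in electronic energy between the separate, relaxed molecules of the two sides at ωB97X-D/6-311+G(d,p)//B3LYP-D3(BJ)/def2-SVP in the gas phase that comes to -0.8 kcal/mol. In electronic energy in the gas phase, the change from B3LYP-D3(BJ)/def2-SVP to ωB97X-D/6-311+G(d,p)//B3LYP-D3(BJ)/def2-SVP raises the barrier, counted from the reactant at its lowest located minimum, by 1.5 kcal/mol.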